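In `CC(=O)N[C@@H]1C[C@H:5]2[CH:4]=[CH:3][C@@H:2]1[C:1](=O)[O:8]2>>O=[C:1]=[O:8].CC(=O)N[C@@H]1C[CH:5]=[CH:4][CH:3]=[CH:2]1`, what happens to the barrier when the acetamido group gives way to a 4-(trifluoromethyl)phenyl group, as in `O=[C:1]1[C@H:2]2[C@@H](c3ccc(C(F)(F)F)cc3)C[C@H:5]([CH:4]=[CH:3]2)[O:8]1>>O=[C:1]=[O:8].FC(F)(F)c1ccc([C@H]2C[CH:5]=[CH:4][CH:3]=[CH:2]2)cc1`?

Reading the drawings to begin with. Both reactants share one skeleton: a six-membered carbon ring bridged by an ester group. Two bonds break in this step, C2-C1 and C5-O8, and the bridge leaves as carbon dioxide. What stays behind is a ring diene: C3-C4 drops to a single bond, while C2-C3 and C4-C5 each rise to a double bond. In the departing molecule, O8-C1 rises to a double bond.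

Now the one change. The varied group stands on the unlabelled ring carbon bonded to C2, which puts it next to an atom whose bond to C1 breaks. That carbon keeps all its own bonds through the step. On its other side, a methylene links it to C5. The two reactions differ in this one group.

Open questions for later me. Does the barrier move at all, and in which direction? With the group beside C2, does C2-C1 look any different between the two members at the transition state? What about C5-O8, with the methylene in between? Do the charges on the reacting atoms shift? And does the end of the step change?

Read every energy as electronic energy at ωB97M-V/def2-TZVP on geometries from B3LYP-D3(BJ)/def2-SVP in the gas phase unless the sentence names something else, and every barrier as measured from the reactant at its lowest located minimum. In the calculation, from the 4-(trifluoromethyl)phenyl member to the acetamido member the barrier in electronic energy above the reactant at its lowest located minimum at ωB97M-V/def2-TZVP//B3LYP-D3(BJ)/def2-SVP in the gas phase goes down by 2.1 kcal/mol, from 38.7 kcal/mol to 36.6 kcal/mol.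

Now the two transition states. Bond orders are Wiberg bond orders in the IAO basis and charges are IAO charges, at B3LYP-D3(BJ)/def2-SVP. The transition state is central in both members. Take C2-C1, right beside the group: how far has it come in each member? Then C5-O8: how far has that one come? And what charges sit on C2, C5, O8 and C1? The two members are about the same in the share of its change in bond order that C2-C1 has made, the share of its change in bond order that C5-O8 has made, the charge on C2, the charge on C5, the charge on O8 and the charge on C1, all at the transition state.

Within each member, which of the two breaking bonds has moved on further? Here C5-O8 is further along than C2-C1 at the transition state of the acetamido member, and C5-O8 is further along than C2-C1 at the transition state of the 4-(trifluoromethyl)phenyl member.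

Where does each step end, with carbon dioxide gone and the diene free? By the calculation, the reaction energy in electronic energy between the separate, relaxed molecules of the two sides at ωB97M-V/def2-TZVP//B3LYP-D3(BJ)/def2-SVP in the gas phase for the 4-(trifluoromethyl)phenyl member, -2.0 kcal/mol, and that for the acetamido member, -1.3 kcal/mol, are about the same.

Last entry, the two barriers once more, as computed on the geometries themselves: the barrier in electronic energy above the reactant at its lowest located minimum at B3LYP-D3(BJ)/def2-SVP in the gas phase for the 4-(trifluoromethyl)phenyl member, 31.8 kcal/mol, is higher than that for the acetamido member, 29.6 kcal/mol.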